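`Br[C:2]([CH:6]=[CH2:7])=[CH2:5].CC[CH:4]=[O:3]`

The forecaster thought first of the carbon-oxygen double bond as the two-atom partner of a cycloaddition. It reasoned that the bromine-bearing chain of four carbons would supply the remaining ring atoms. To the forecaster a carbonyl group was a poor partner for a diene that carries only a halogen. It expected that no strong pairing of donor and acceptor would ease the climb, and it expected that the missing acid would leave the carbonyl group without extra polarization. The barrier should therefore exceed that of an all-carbon cycloaddition with like substitution.

On the lengths, the forecaster reasoned that C4 would be the electrophilic end of the aldehyde and that C5 would be a nucleophilic terminus. It expected the carbon-carbon contact to be the tighter one at the saddle point. The oxygen was thought to hang back from C7, so the forecaster guessed a wider gap there. The bromine on C2 should, in the forecaster's view, leave this ordering alone.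

On the look of the saddle point, the forecaster judged that both distances would lie between those of separated molecules and those of finished bonds. It pictured a diene that would be only partly reshaped toward the ring, and it concluded that the transition state would be central.

What do the drawn structures fix? In the labelled scheme `Br[C:2]([CH:6]=[CH2:7])=[CH2:5].CC[CH:4]=[O:3]>>CC[C@H:4]1[CH2:5][C:2](Br)=[CH:6][CH2:7][O:3]1`, partner A is `[CH2:7]=[CH:6][C:2](=[CH2:5])Br`, which bears C2, C5, C6 and C7, and partner B is `CC[CH:4]=[O:3]`, which bears O3 and C4. C5-C4 forms and C7-O3 forms. C5-C2 drops to a single bond, C6-C7 drops to a single bond, and C4-O3 drops to a single bond. C2-C6 rises to a double bond. The product `CC[C@H]1CC(Br)=CCO1` is a six-membered ring that holds one oxygen. At the saddle point the reacting atoms form a ring of six atoms, in the endo arrangement, and the path has a single stage.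

How close have the two carbons come? The optimised saddle point has C5-C4 measuring 2.08 Å at the transition state, against C5-C4 measuring 1.54 Å at the product end of the path. On this carbon-carbon distance, the blind forecast of 2.05 Å for C5-C4 at the transition state is 0.03 Å shorter than the calculated value and counts as a hit.

Where does the oxygen stand? The same structure shows C7-O3 measuring 1.99 Å, and the finished ring has C7-O3 measuring 1.41 Å at the product end of the path. The blind forecast of 2.30 Å for C7-O3 at the transition state is 0.31 Å longer than the calculated value. The guess that the carbon-carbon contact would be the shorter of the two at the saddle point does not hold.

How is the motion over the saddle point shared out? The structure carries a single imaginary frequency of 556i cm-1. Within that mode, C5-C4 makes up 59% of the stretching of the two forming bonds in the imaginary mode, and C7-O3 makes up 41% of the stretching of the two forming bonds in the imaginary mode.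

How far has the bonding changed? A convention is needed here: bond orders are Wiberg bond orders in the IAO basis, at B3LYP-D3(BJ)/def2-SVP. In the calculation, C5-C4 has made 46% of its change in bond order at the transition state, while C7-O3 has made 38% of its change in bond order. For the pair, the two forming bonds have made 42% of their change in bond order on average. The bonds of the old framework appear as C5-C2 with a bond order of 1.40, C6-C7 with a bond order of 1.46 and C4-O3 with a bond order of 1.43, and the bond between them is C2-C6 with a bond order of 1.40. As to the place of the saddle point on the path, the blind forecast that the transition state would be central holds: this is a central transition state.

How high is the climb? For the energies, barriers are counted from the separated molecules; unless something else is named they are given in electronic energy, in the gas phase, at ωB97M-V/def2-TZVP//B3LYP-D3(BJ)/def2-SVP. At the level of the geometry, the 26.6 kcal/mol of electronic energy to distort partner A, the 15.2 kcal/mol of electronic energy to distort partner B and the electronic interaction energy of -21.8 kcal/mol between them add up to the barrier of 20.0 kcal/mol in electronic energy above the separated molecules at B3LYP-D3(BJ)/def2-SVP in the gas phase. The reaction as a whole has a reaction energy in electronic energy between the separate, relaxed molecules of the two sides at ωB97M-V/def2-TZVP//B3LYP-D3(BJ)/def2-SVP in the gas phase that comes to -28.3 kcal/mol. The calculation then arrives at a barrier of 25.4 kcal/mol in electronic energy above the separated molecules at ωB97M-V/def2-TZVP//B3LYP-D3(BJ)/def2-SVP in the gas phase. Set against this number, the blind forecast of 27.0 kcal/mol for the barrier in electronic energy above the separated molecules at ωB97M-V/def2-TZVP//B3LYP-D3(BJ)/def2-SVP in the gas phase lies 1.6 kcal/mol over the calculated value and counts as a hit.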